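At the reactant end of the path stands a three-membered ring of carbon atoms, and the reaction as drawn is `[H]/N=C1/[C:6](N)(/[C:8](C)=[N:3]/[H])[C:7]1(C)[OH:4]>>[H]/N=C(/[C:6](N)=[C:8](/C)[NH2:3])[C:7](C)=[O:4]`. The ring consists of C6, C7 and a third carbon that carries an imine group outside the ring. C6 bears an amino group and the side chain through C8, and C8 holds a methyl group and a double bond to N3, the nitrogen of a second imine group. C7 bears a methyl group and a hydroxyl group, made up of O4 and its hydrogen H4.

The right-hand side of the reaction is an open chain. The third carbon keeps its imine group and remains bonded to both C6 and C7. C7 is now a ketone carbon with its methyl group, and C6 and C8 are joined by a double bond, with an amino group on each of them.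

Setting the two sides against each other gives the list of changes. H4 passes from oxygen to nitrogen: N3-H4 forms and O4-H4 breaks. The ring bond C6-C7 breaks, so the three-membered ring opens. C7-O4 rises to a double bond, C6-C8 rises to a double bond, and C8-N3 drops to a single bond. H4, O4, C7, C6, C8 and N3 are the reacting atoms, and at the transition state they form a ring of six atoms.

Three questions stand open. Where on the path does the transition state lie? How high is it? Do the bonds change together or one after the other?

Answering them takes an energy scale and a measure of bonding. For all that follows, energies are given in electronic energy at B3LYP-D3(BJ)/def2-SVP in the gas phase, unless something else is named, and a barrier is counted from the minimum at the reactant end of the path. Bond orders are Wiberg bond orders in the IAO basis.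

Three bonds are worth reading along the path: the new bond N3-H4, the bond O4-H4 that holds the migrating hydrogen, and the ring bond C6-C7. At 2% of the stretch of the path in which the bonds change the electronic energy at B3LYP-D3(BJ)/def2-SVP in the gas phase is 1.1 kcal/mol above the minimum at the reactant end of the path, with N3-H4 at 1.69 Å (bond order 0.17), O4-H4 at 1.00 Å (0.70), C6-C7 at 1.72 Å (0.70).

The next place to look is the saddle point, where the same three bonds are read again. Where does it lie? The transition state comes at 32% of the stretch of the path in which the bonds change, and judged by how far the bond changes have come, the transition state is early. The climb to it comes out as a barrier of 2.3 kcal/mol in electronic energy above the minimum at the reactant end of the path at B3LYP-D3(BJ)/def2-SVP in the gas phase, with a barrier of 5.5 kcal/mol in electronic energy above the minimum at the reactant end of the path at ωB97M-V/def2-TZVP//B3LYP-D3(BJ)/def2-SVP in the gas phase beside it. In the molecule at the saddle point, at 32% of the stretch of the path in which the bonds change the electronic energy at B3LYP-D3(BJ)/def2-SVP in the gas phase is 2.3 kcal/mol above the minimum at the reactant end of the path, with N3-H4 at 1.56 Å (bond order 0.24), O4-H4 at 1.04 Å (0.63), C6-C7 at 1.92 Å (0.52). At 32% of that stretch the path is not yet at its end: the energy there lies 36.8 kcal/mol above the minimum at the product end of the path. The step has a -34.5 kcal/mol reaction energy in electronic energy between the minima at the two ends of the path at B3LYP-D3(BJ)/def2-SVP in the gas phase.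

How do the bond changes stand to one another? Along the path N3-H4 and O4-H4 change together. N3-H4 reaches half of its change at 59% of the stretch of the path in which the bonds change, and O4-H4 reaches half of its change at 59% of that stretch. And the ring bond C6-C7? C6-C7 reaches half of its change at 49% of that stretch. The saddle point can be read in the same way. At the transition state, N3-H4 is less advanced than C6-C7, and at the transition state, O4-H4 is less advanced than C6-C7.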